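A: Start with the rings. Here is compound P, `c1cc([c:8](-[n:11]2[c:1]([c:3]([Cl:2])nc2)-[c:9]2[c:6]([F:4])ccc[c:5]2[F:7])[cH:10]c1)Cl`. Its centre is an imidazole, and C1 of that ring is bonded to C9 of a benzene ring that carries fluorines. N11, the ring nitrogen beside C1, is bonded to C8 of a second benzene ring. That ring has a chlorine on the carbon next to C8 and a hydrogen on C10, its other neighbour.

B: Mine is compound Q, `c12n[c:15]([c:19](-[c:18]3[c:12]([F:13])cc(c[c:17]3F)F)[c:14](n1ncn2)[NH2:16])Cl`. A triazole and a pyrimidine are fused here, sharing a nitrogen and a carbon. C19 of the pyrimidine is bonded to C18 of a benzene ring, which carries fluorines, including one on the carbon opposite C18.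

A: The step, each time, is the passage of two linked aromatic rings through a common plane.

B: Where do the numbers come from?

A: The coordinates and energies come from OrbMol v2, which is a neural network potential.

B: Then the drawings. Each moving bond joins a benzene carbon to a carbon of a nitrogen heterocycle. The heterocycles differ: compound P has a lone imidazole, and compound Q has the pyrimidine half of a fused pair.

A: What flanks the moving bond in compound P?

B: Of the four atoms beside the axis of compound P, C6 bears a fluorine, C5 bears a fluorine, N11 bears an aryl ring and C3 bears a chlorine. In the flat form of compound P C5 lines up with N11, and C6 with C3.

A: What do the atoms do at the top of the turn?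

B: The twist of one ring against the other of compound P reads 3° at the transition state, against about 60° before the turn and about 60° after the turn. The torsion angle C5-C9-C1-C3 of compound P measures 180° in the transition structure. Where C5 of compound P passes N11, F7···C8 closes to 2.44 Å at the saddle. Where C6 of compound P passes C3, F4···Cl2 closes to 2.64 Å in the transition state. C9-C1 of compound P is 1.46 Å before the turn, 1.49 Å at the saddle point and 1.46 Å after the turn. A turn about N11-C8 of compound P comes with the motion.

A: And the energy?

B: Barriers count from the starting form, as gas-phase electronic energy. The turn crosses a 21.1 kcal/mol barrier for compound P. A single starting conformer stands behind each barrier. The end of compound P lies at 0.5 kcal/mol against the start, which counts as level.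

A: Now compound Q, where C14 is bonded to the fusion nitrogen and C15 to the other pyrimidine nitrogen.

B: Around C19-C18 of compound Q, C14 bears an amino group, C15 bears a chlorine, C17 bears a fluorine and C12 bears a fluorine. At the transition state C14 of compound Q faces C12 and C15 faces C17. The twist about C19-C18 of compound Q moves from about 75° through 8° at the saddle to about 75°. H16 sits on the amino nitrogen. At the saddle point, where C14 of compound Q meets C12, H16···F13 is down to 1.99 Å.

A: The climb here reaches a saddle point 34.7 kcal/mol above the start for compound Q. The end of compound Q lies at 0.0 kcal/mol against the start, which counts as level.

B: What was the model trained to reproduce?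

A: The potential approximates ωB97M-V with def2-TZVPD.

B: Did each molecule get a full search of routes?

A: One saddle point was located per molecule, and more may exist.

B: Set the barriers side by side.

A: Compound P passes over a barrier 13.6 kcal/mol lower than that of compound Q.

B: Does the moving bond carry the whole gap?

A: These are different molecules, so a gap in barrier need not come from the axis alone.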